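`CO[C:9]1=[CH:6]C[CH:3]=[CH:5]1.O=C[C:8](F)=[CH2:7]`

Which bonds change when these two molecules join, and what does the calculation make of the step?

The reacting atoms form a ring of six atoms, C6, C9, C5, C3, C7 and C8, in the step drawn as `CO[C:9]1=[CH:6]C[CH:3]=[CH:5]1.O=C[C:8](F)=[CH2:7]>>CO[C:9]1=[CH:5][C@@H:3]2C[C@H:6]1[C@:8](F)(C=O)[CH2:7]2`. The step drawn here, read from left to right, is a Diels-Alder reaction.

The diene `CO[C:9]1=[CH:6]C[CH:3]=[CH:5]1` is a five-membered carbon ring with double bonds C6-C9 and C5-C3, a methylene carbon linking its ends C3 and C6, and a methoxy group on C9. The dienophile `[CH2:7]=[C:8](F)C=O` is a three-carbon aldehyde: C8 bears fluorine and the formyl group, and C7 is a methylene end, double-bonded to C8. The product `COC1=C[C@@H]2C[C@H]1[C@](F)(C=O)C2` is one molecule with a six-membered carbon ring, spanned by the former methylene carbon of the diene as a one-atom bridge.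

Two bonds form: C6-C8 closes the new ring on one side, and C3-C7 closes it on the other. C6-C9 drops to a single bond, C5-C3 drops to a single bond, and C8-C7 drops to a single bond. C9-C5 rises to a double bond, and the methoxy group stands on C9 of that new double bond. The product is drawn with a defined configuration at C3, C6 and C8. The transition state is endo, with formyl as the reference group, and s-cis.

In this class two molecules become one; everything here is at B3LYP-D3(BJ)/def2-SVP in the gas phase, the geometries and harmonic frequencies too; a reaction energy here is the product side's energy less the reactant side's, taken between the separate, relaxed molecules of the two sides. In electronic energy the reaction energy is -31.1 kcal/mol, with zero-point energy -26.3 kcal/mol: this step's correction comes to +4.8 kcal/mol. Every vibration keeps some energy even at absolute zero, its zero-point energy; where two molecules join, part of their translation and rotation turns into new vibrations, which add to the product side's zero-point energy. For the 22,029 computed steps of whatever class in which two molecules become one, the largest with 28 non-hydrogen atoms, the median correction is +4.5 kcal/mol, four in five from +3.4 kcal/mol to +5.6 kcal/mol; a step of an unknown class can go by this: add 4.5 kcal/mol to its electronic reaction energy, give or take 1.1 kcal/mol. That count is mostly of cycloadditions, though, and a whole class of any kind can lie outside its margin. +5.1 kcal/mol is the median correction of 4,083 counted steps of this one class; four in five of them lie from +3.6 kcal/mol to +5.6 kcal/mol; the step told here stands inside that range. On a further step of the class the estimate of the reaction energy with zero-point energy is its electronic reaction energy plus 5.1 kcal/mol, give or take 1.5 kcal/mol, as far as that range reaches from the median; a margin here is on the correction alone, not on the reaction energy's own accuracy. Worked on this step, the rule by the count of molecules gives -26.6 kcal/mol; computed: -26.3 kcal/mol; 0.3 kcal/mol apart, inside the count's margin of 1.1 kcal/mol. By the class's median, -31.1 kcal/mol plus 5.1 kcal/mol, the estimate for this step is -26.0 kcal/mol: a gap of 0.3 kcal/mol to the computed -26.3 kcal/mol, inside the class's margin of 1.5 kcal/mol; here the two rules come equally near.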